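What sits on the reacting atoms in `C1COC([n:5]2[n:7][n:6][cH:2][n:4]2)O1>>C1COC([N-:5][N+:4]#[CH:2])O1.[N:6]#[N:7]`? N5 carries the acetal carbon, which bears two oxygen atoms of a second five-membered ring, and C2 carries a single hydrogen. The other ring has five atoms as drawn: N5, N7, N6, C2 and N4. C2-N6 and N5-N7 break, so N6 and N7 leave as dinitrogen while N5, N4 and C2 stay on the acetal carbon.

The step drawn here, read from left to right, is a loss of dinitrogen from a 2-substituted tetrazole to a nitrile imine.

What should that cost, judged from the drawing alone? The forecaster reasoned that the barrier would come from the ring's stabilization going before the triple bond of dinitrogen has formed. The forecaster pictured a partly opened ring with poor overlap at the saddle point. The forecaster thought the acetal group on N5 would not lower the barrier much. Nor should the hydrogen on C2 stabilize the forming fragment. And the far end? The forecaster reasoned that the strong triple bond of dinitrogen would not repay the lost ring and the charge-separated fragment. The step should therefore cost electronic energy.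

Before any number is trusted, what is it a number of? The setting, unless another is named: electronic energy, ωB97M-V/def2-TZVP//B3LYP-D3(BJ)/def2-SVP, the gas phase, with a barrier measured from the reactant at its lowest located minimum. How tall is the saddle point on that scale? The calculation finds a 49.4 kcal/mol barrier above the reactant at its lowest located minimum, in electronic energy at ωB97M-V/def2-TZVP//B3LYP-D3(BJ)/def2-SVP in the gas phase. The blind forecast of 42.0 kcal/mol for the barrier in electronic energy above the reactant at its lowest located minimum at ωB97M-V/def2-TZVP//B3LYP-D3(BJ)/def2-SVP in the gas phase came out 7.4 kcal/mol too low.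

Is a bare electronic energy the quantity one wants, though? Go through the other kinds in turn. Zero-point energy comes first, with a 45.3 kcal/mol barrier above the reactant at its lowest located minimum, in electronic energy with zero-point energy at ωB97M-V/def2-TZVP//B3LYP-D3(BJ)/def2-SVP in the gas phase. Enthalpy brings a 46.0 kcal/mol barrier above the reactant at its lowest located minimum, in enthalpy at ωB97M-V/def2-TZVP//B3LYP-D3(BJ)/def2-SVP in the gas phase. The free energy stands at a 45.6 kcal/mol barrier above the reactant at its lowest located minimum, in free energy (harmonic, 1 atm) at ωB97M-V/def2-TZVP//B3LYP-D3(BJ)/def2-SVP in the gas phase. Treating the low modes differently gives a 45.2 kcal/mol barrier above the reactant at its lowest located minimum, in free energy (low modes after Grimme, 1 atm) at ωB97M-V/def2-TZVP//B3LYP-D3(BJ)/def2-SVP in the gas phase. The standard state of a free energy is the fixed reference, a pressure for a gas or a concentration for a dissolved species, at which each species is counted. Its change brings a 45.6 kcal/mol barrier above the reactant at its lowest located minimum, in free energy (harmonic, 1 M) at ωB97M-V/def2-TZVP//B3LYP-D3(BJ)/def2-SVP in the gas phase. With the low modes treated as before, the calculation has a 45.2 kcal/mol barrier above the reactant at its lowest located minimum, in free energy (low modes after Grimme, 1 M) at ωB97M-V/def2-TZVP//B3LYP-D3(BJ)/def2-SVP in the gas phase.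

Does the method matter too? The barrier in electronic energy above the reactant at its lowest located minimum in the gas phase, always with the saddle point and the minima on both sides as optimised at B3LYP-D3(BJ)/def2-SVP, comes to 42.9 kcal/mol at B3LYP-D3(BJ)/def2-SVP, 48.5 kcal/mol at M06-2X/6-311+G(d,p), 49.5 kcal/mol at ωB97X-D/6-311+G(d,p) and 49.4 kcal/mol at ωB97M-V/def2-TZVP. Taken one at a time, from B3LYP-D3(BJ)/def2-SVP to M06-2X/6-311+G(d,p)//B3LYP-D3(BJ)/def2-SVP the barrier, counted from the reactant at its lowest located minimum, rises by 5.6 kcal/mol; both barriers are in electronic energy in the gas phase. Likewise, from B3LYP-D3(BJ)/def2-SVP to ωB97X-D/6-311+G(d,p)//B3LYP-D3(BJ)/def2-SVP the barrier, counted from the reactant at its lowest located minimum, rises by 6.6 kcal/mol; both barriers are in electronic energy in the gas phase.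

Where, finally, does the step lead? The step shows a 21.1 kcal/mol reaction energy between the minima at the two ends of the path, in electronic energy at ωB97M-V/def2-TZVP//B3LYP-D3(BJ)/def2-SVP in the gas phase. The geometry's method has a 20.1 kcal/mol reaction energy between the minima at the two ends of the path, in electronic energy at B3LYP-D3(BJ)/def2-SVP in the gas phase. The separate molecules show a 23.2 kcal/mol reaction energy between the separate, relaxed molecules of the two sides, in electronic energy at ωB97M-V/def2-TZVP//B3LYP-D3(BJ)/def2-SVP in the gas phase. The blind forecast of 18.0 kcal/mol for the reaction energy in electronic energy between the separate, relaxed molecules of the two sides at ωB97M-V/def2-TZVP//B3LYP-D3(BJ)/def2-SVP in the gas phase came out 5.2 kcal/mol too low.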